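Which bonds have to be made and broken in `C=CC[N+:7](=[CH2:5])[O-:4].C=CC[CH:8]=[CH2:3]>>C=CC[N:7]1[CH2:5][C@H:8](CC=C)[CH2:3][O:4]1`?

The step drawn here, read from left to right, is a 1,3-dipolar cycloaddition of a nitrone to an alkene. Two bonds have to be made: C5-C8 and O4-C3. No pair of atoms parts company in the drawing. What goes instead is one bond out of each of two double bonds: C5-N7 drops to a single bond, and C8-C3 drops to a single bond.

Take the left side one molecule at a time. The nitrone carries a formal positive charge on N7 and a formal negative charge on O4, which hangs on N7. N7 also bears an allyl group, and C5 is a methylene end. The partner is a diene whose two terminal double bonds are linked through one methylene carbon. Of these, C8-C3 is the one that reacts: C3 is a methylene end, and C8 bears one hydrogen and the allyl group that holds the second double bond.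

The right side is one molecule, an isoxazolidine, and it holds a five-membered ring. Its members are N7, C5, C8, C3 and O4, with O4 closing back onto N7. The formal charges are gone, and N7 is neutral. C8 is a stereocentre, drawn as one configuration, with its hydrogen, its allyl group, C5 and C3 around it.

Reaction energies are differences between the separate, relaxed molecules of the two sides; both levels are run on one set of geometries, from B3LYP-D3(BJ)/def2-SVP; the comparison is of electronic energies in the gas phase. This step's reaction energy is -31.4 kcal/mol at B3LYP-D3(BJ)/def2-SVP and -34.6 kcal/mol at ωB97M-V/def2-TZVP: the reaction energy shifts by -3.2 kcal/mol. Over 482 counted steps of this class, the median shift is -3.8 kcal/mol, with eight of ten between -6.0 kcal/mol and -2.4 kcal/mol; among those counted, this step lies inside that span. For a further step in this class, the reaction energy at ωB97M-V/def2-TZVP is estimated as the one at B3LYP-D3(BJ)/def2-SVP less 3.8 kcal/mol; the margin is 2.2 kcal/mol, as far as that span reaches from the median; it is the shift's spread that the margin measures: how near either level comes to the true value is another matter. This step by the rule: -31.4 kcal/mol less 3.8 kcal/mol comes to -35.2 kcal/mol, where ωB97M-V/def2-TZVP gives -34.6 kcal/mol, a gap of 0.6 kcal/mol, inside the margin.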